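Which bonds change in the step `COC(=O)CC[C:1](C)=[O+:7][BH3-:4]>>COC(=O)CC[C@H:1](C)[O:7][BH2:4]`, what does its barrier come to in two kinds of calculation, and what is to be allowed for on a next step of its class?

C1, the reacting carbon, carries a methyl group and a chain of two methylene groups ending in a methyl ester, and a double bond joins it to O7. O7 bears a formal positive charge and is bound to B4, which bears a formal negative charge and three hydrogens, H4 among them. The step drawn here, read from left to right, is a hydride shift from boron to carbon in the Lewis adduct of a borane and a carbonyl compound.

The molecule on the left is a keto ester held through its ketone oxygen to borane; the two formal charges cancel, and the adduct is neutral overall. Neither structure holds a ring. The ester group stands two methylene groups away from C1, and none of its bonds is among those that change. Across the step, B4-H4 breaks and H4-C1 forms, and H4 ends on the atom that carried the double bond to O7. C1-O7 drops to a single bond. The product `[BH2:4][O:7][C@@H:1](C)CCC(=O)OC` is new in three places: C1 now bears the former H4 as a fourth neighbour beside the methyl group, the chain and O7, and it is drawn as a stereocentre; O7 is a neutral oxygen with single bonds to C1 and B4; B4 bears two hydrogens and O7, with no formal charge left on it.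

On geometries from B3LYP-D3(BJ)/def2-SVP throughout: electronic energies in the gas phase, with barriers from the reactant at its lowest located minimum. This step's barrier reads 17.1 kcal/mol at B3LYP/def2-SVP and 16.3 kcal/mol at B3LYP-D3(BJ)/def2-SVP, a move by -0.8 kcal/mol. Among the 151 steps of its class computed alike the median move is -1.0 kcal/mol; between -1.8 kcal/mol and -0.5 kcal/mol lie eight of ten: this step lies inside that span. What to allow for on a next step of this class computed alike: 0.8 kcal/mol around the barrier at B3LYP/def2-SVP with the class's median added, as in eight of ten or more of these steps. For this step too the sum came within the allowance: 16.1 kcal/mol, 0.2 kcal/mol from its barrier at B3LYP-D3(BJ)/def2-SVP; with nothing added the two barriers lie 0.8 kcal/mol apart; this step is one of the 151 steps counted.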